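`O=[N+]([O-])/[CH:6]=[CH:5]/[CH:3]=[CH2:4].O=C/[CH:8]=[CH:9]/C(F)(F)F`

On seeing the two structures, the forecaster thought of a poor electronic pairing. It reasoned that the nitro group would pull electrons out of the four-carbon unit. It reasoned likewise that the aldehyde and the trifluoromethyl group would both pull electrons out of the alkene. Neither molecule was expected to be a good donor, and the barrier was expected to stand above that of a donor-acceptor pair. On the two new bonds, the forecaster argued that C4-C8 would join an unsubstituted methylene end to the aldehyde-bearing carbon and should therefore be the tighter contact. The forecaster pictured C6-C9 as the join of the nitro-bearing and the trifluoromethyl-bearing carbons and expected it to stay the longer one. The forecaster judged that a high barrier set against a heat-releasing reaction should place the saddle point midway along the path.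

What has to be known before any of this can be tested? To begin with, who is who: partner A is `[CH2:4]=[CH:3]/[CH:5]=[CH:6]/[N+](=O)[O-]`, which bears C3, C4, C5 and C6, and partner B is `O=C/[CH:8]=[CH:9]/C(F)(F)F`, which bears C8 and C9. As drawn, C4-C8 and C6-C9 form, which closes a cyclohexene ring, while C3-C5 rises to a double bond and C3-C4, C5-C6 and C8-C9 drop to single bonds. The reacting atoms make a ring of six at the transition state, in the endo arrangement with the four-carbon unit s-cis.

How far apart are the carbon atoms at the saddle point? For the methylene end the optimised structure has a C4-C8 distance of 2.36 Å at the transition state. On that distance, the forecast of 2.15 Å for C4-C8 was 0.21 Å too short. At the substituted end the same geometry shows a C6-C9 distance of 2.18 Å. The forecast of 2.55 Å for C6-C9 was 0.37 Å too long.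

A distance says nothing yet about the electrons, and a measure is needed for them: the bond orders are of Wiberg's kind, in the IAO basis and the charges are IAO charges, at B3LYP-D3(BJ)/def2-SVP. Does charge pass between the molecules? By these charges, partner A has given up 0.10 e of charge at the transition state. What do the orbital energies say on the two directions of donation? In the frontier orbitals, the gap from the HOMO of partner A to the LUMO of partner B at B3LYP-D3(BJ)/def2-SVP, 4.8 eV, and the gap from the HOMO of partner B to the LUMO of partner A at B3LYP-D3(BJ)/def2-SVP, 4.8 eV, are about the same.

How high is the climb? A convention comes in front of any energy: the level is ωB97M-V/def2-TZVP//B3LYP-D3(BJ)/def2-SVP in the gas phase and the energies are given in enthalpy, unless something else is named; a barrier is counted from the separated molecules. What does bending the molecules cost, and what does their contact return? In the calculation, the 19.5 kcal/mol of electronic energy to distort partner A, the 11.7 kcal/mol of electronic energy to distort partner B and the electronic interaction energy of -21.8 kcal/mol between them add up to the barrier of 9.4 kcal/mol in electronic energy above the separated molecules at B3LYP-D3(BJ)/def2-SVP in the gas phase. With the larger basis and the thermal terms, the step has a barrier of 18.1 kcal/mol in enthalpy above the separated molecules at ωB97M-V/def2-TZVP//B3LYP-D3(BJ)/def2-SVP in the gas phase. Set against this value, the blind forecast of 26.0 kcal/mol for the barrier in enthalpy above the separated molecules at ωB97M-V/def2-TZVP//B3LYP-D3(BJ)/def2-SVP in the gas phase was 7.9 kcal/mol too high. What lies on the far side is a -43.3 kcal/mol reaction energy in enthalpy between the separate, relaxed molecules of the two sides at ωB97M-V/def2-TZVP//B3LYP-D3(BJ)/def2-SVP in the gas phase.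

One question is left: where along the path does the saddle point sit? The bond orders speak to it, and the two forming bonds have made 34% of their change in bond order on average at the transition state. As for the position, the blind forecast that the transition state would be central does not hold: the saddle point is early.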